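`C1CC1[N+:7](=[CH2:4])[O-:5].C[C:1]#[C:2]c1ccc(F)cc1`

When the group on C2 is exchanged, how far does the barrier of this cycloaddition move, and which other quantity moves from member to member with it? The 4-fluorophenyl member serves as the model for all seven: `C1CC1[N+:7](=[CH2:4])[O-:5].C[C:1]#[C:2]c1ccc(F)cc1>>C[C:1]1=[C:2](c2ccc(F)cc2)[O:5][N:7](C2CC2)[CH2:4]1`. One partner is common to the whole series, `[CH2:4]=[N+:7]([O-:5])C1CC1`, with a cyclopropyl group on the positively charged N7, a double bond from N7 to C4, and a negatively charged oxygen O5 on N7. The other partner is an alkyne, here `C[C:1]#[C:2]c1ccc(F)cc1`, in which C1 carries a methyl group and C2 carries the group that varies. Two bonds form, C4-C1 and O5-C2, and the reacting atoms C1, C2, O5, N7 and C4 make a ring of five atoms at the transition state. C4-N7 drops to a single bond. C1-C2, a triple bond in the alkyne, is drawn as a double bond in the product, `C[C:1]1=[C:2](c2ccc(F)cc2)[O:5][N:7](C2CC2)[CH2:4]1`. In that new ring O5 is bonded to both N7 and C2, and C4 stands between N7 and C1.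

Everything that differs sits directly on C2, an atom of the new ring, and next to O5 in the product. Five members place a halogen-bearing benzene ring there. The 4-fluorophenyl, 4-chlorophenyl and 4-bromophenyl members have one halogen on the ring carbon opposite the point of attachment. The 2-fluorophenyl member has its fluorine on a ring carbon next to that point, and the 3,5-difluorophenyl member has two fluorines, one on each side of the ring carbon opposite it. The other two members have a saturated carbon on C2: the propyl member, `C[C:1]#[C:2]CCC`, has a chain of three carbons, and the 1,3-dioxolan-2-yl member, `C[C:1]#[C:2]C1OCCO1`, has a five-membered ring whose carbon attached to C2 carries two oxygens.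

How high is the climb for each group? Unless the sentence names something else, read every energy as electronic energy at ωB97M-V/def2-TZVP on geometries from B3LYP-D3(BJ)/def2-SVP in the gas phase and every barrier as measured from the complex of the two partners. The lowest barrier in electronic energy above the complex of the two partners at ωB97M-V/def2-TZVP//B3LYP-D3(BJ)/def2-SVP in the gas phase in the series is 18.7 kcal/mol, for the 1,3-dioxolan-2-yl member. Higher up comes a barrier for the 4-fluorophenyl member of 20.8 kcal/mol in electronic energy above the complex of the two partners at ωB97M-V/def2-TZVP//B3LYP-D3(BJ)/def2-SVP in the gas phase. Beside it, the calculation places a barrier for the 4-chlorophenyl member of 20.7 kcal/mol in electronic energy above the complex of the two partners at ωB97M-V/def2-TZVP//B3LYP-D3(BJ)/def2-SVP in the gas phase. Two further benzene rings, one with two fluorines and one with bromine, form a pair: the barrier in electronic energy above the complex of the two partners at ωB97M-V/def2-TZVP//B3LYP-D3(BJ)/def2-SVP in the gas phase for the 3,5-difluorophenyl member, 20.1 kcal/mol, and that for the 4-bromophenyl member, 20.6 kcal/mol, are about the same. The remaining pair sets the chain of three carbons beside the ring with fluorine next to the point of attachment: the barrier in electronic energy above the complex of the two partners at ωB97M-V/def2-TZVP//B3LYP-D3(BJ)/def2-SVP in the gas phase for the propyl member, 21.3 kcal/mol, and that for the 2-fluorophenyl member, 21.0 kcal/mol, are about the same. The spread over all seven comes to a range of 2.6 kcal/mol between the lowest and the highest value of the barrier in electronic energy above the complex of the two partners at ωB97M-V/def2-TZVP//B3LYP-D3(BJ)/def2-SVP in the gas phase in the series.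

Is the reaction energy the quantity to look at next? In rising order of the reaction energy in electronic energy between the minima at the two ends of the path at ωB97M-V/def2-TZVP//B3LYP-D3(BJ)/def2-SVP in the gas phase: the 1,3-dioxolan-2-yl member, -42.8 kcal/mol; the propyl member, -40.9 kcal/mol, and the 3,5-difluorophenyl member, -40.6 kcal/mol, and the 4-bromophenyl member, -40.2 kcal/mol, and the 4-chlorophenyl member, -40.2 kcal/mol, and the 4-fluorophenyl member, -40.2 kcal/mol, and the 2-fluorophenyl member, -40.1 kcal/mol, about the same.

How evenly do the two new bonds grow on the way to the transition state? Bond orders are Wiberg bond orders in the IAO basis, at B3LYP-D3(BJ)/def2-SVP. In rising order of the synchronicity at the transition state: the 2-fluorophenyl member, 0.72, and the 3,5-difluorophenyl member, 0.72, and the 4-bromophenyl member, 0.75, and the 4-chlorophenyl member, 0.75, and the 4-fluorophenyl member, 0.77, about the same; the propyl member, 0.86, and the 1,3-dioxolan-2-yl member, 0.89, about the same. Where on the path does the saddle point lie? The transition state is early in all seven members.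

Which of the two new bonds has come further in the members with a benzene ring? C4-C1 is further along than O5-C2 at the transition state of the 2-fluorophenyl member. Bond by bond, C4-C1 stands at 41% of its change in bond order at the transition state of the 2-fluorophenyl member, and O5-C2 stands at 23% of its change in bond order. The optimised structure has O5-C2 at 2.29 Å. Two of the members with a single halogen opposite the point of attachment, bromine and chlorine, give a like answer: at the transition state of the 4-bromophenyl member, C4-C1 is further along than O5-C2, and at the transition state of the 4-chlorophenyl member, O5-C2 is less advanced than C4-C1.

What do the two members with a saturated carbon on C2 show? For the chain of three carbons, C4-C1 stands at 36% of its change in bond order at the transition state of the propyl member, and O5-C2 stands at 28% of its change in bond order. Its optimised structure has O5-C2 at 2.17 Å. For the ring with two oxygens, C4-C1 stands at 36% of its change in bond order at the transition state of the 1,3-dioxolan-2-yl member, and O5-C2 stands at 29% of its change in bond order. The optimised structure of that member has O5-C2 at 2.13 Å.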